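Put two structures on the board, the tert-butyl member `C/[N:7]=[C:1](\C)[O:8][C:4](=O)C(C)(C)C` and the 4-methoxyphenyl member `C/[N:7]=[C:1](\C)[O:8][C:4](=O)c1ccc(OC)cc1`. What do you see in both? An oxygen, O8, links the carbonyl carbon C4 to C1, and C1 carries a methyl group and a double bond to N7, which bears a methyl group of its own. Now write the reaction out for one of them: `CC(C)(C)[C:4](=O)[O:8]/[C:1](C)=[N:7]/C>>CC(C)(C)[C:4](=O)[N:7](C)[C:1](C)=[O:8]`. Which bonds change? N7-C4 forms and O8-C4 breaks, so the group on C4 passes from oxygen to nitrogen. C1-O8 rises to a double bond, and C1-N7 drops to a single bond. All six members of this series make these same changes.

What differs, then? Only the group on C4, directly bonded to the carbon that changes partners. You can sort the six by what you see there. In the 4-methoxyphenyl, 3-chlorophenyl and 4-nitrophenyl members, a benzene ring stands on C4. That ring carries a methoxy group or a nitro group para to C4, or a chlorine atom meta to C4. In the other three, a saturated carbon is bonded to C4: a methylene carbon in the isobutyl member, a ring carbon in the cyclopropyl member, and a carbon with three methyl groups in the tert-butyl member.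

Two questions are open. How high is the barrier in each member? And which other quantity changes along with it?

Start with the climb. Barriers are counted from the reactant at its lowest located minimum; unless something else is named they are given in electronic energy, in the gas phase, at ωB97M-V/def2-TZVP//B3LYP-D3(BJ)/def2-SVP. The lowest barrier in electronic energy above the reactant at its lowest located minimum at ωB97M-V/def2-TZVP//B3LYP-D3(BJ)/def2-SVP in the gas phase in the series is 19.2 kcal/mol, for the tert-butyl member. Against that, the highest barrier in electronic energy above the reactant at its lowest located minimum at ωB97M-V/def2-TZVP//B3LYP-D3(BJ)/def2-SVP in the gas phase in the series is 23.0 kcal/mol, for the 4-methoxyphenyl member. Where do the others stand? Next comes a barrier of 20.3 kcal/mol in electronic energy above the reactant at its lowest located minimum at ωB97M-V/def2-TZVP//B3LYP-D3(BJ)/def2-SVP in the gas phase for the isobutyl member. Then the barrier in electronic energy above the reactant at its lowest located minimum at ωB97M-V/def2-TZVP//B3LYP-D3(BJ)/def2-SVP in the gas phase for the cyclopropyl member, 20.8 kcal/mol, and that for the 3-chlorophenyl member, 21.6 kcal/mol, are about the same. You also have a barrier of 21.0 kcal/mol in electronic energy above the reactant at its lowest located minimum at ωB97M-V/def2-TZVP//B3LYP-D3(BJ)/def2-SVP in the gas phase for the 4-nitrophenyl member.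

Now the reaction energies. In rising order of the reaction energy in electronic energy between the separate, relaxed molecules of the two sides at ωB97M-V/def2-TZVP//B3LYP-D3(BJ)/def2-SVP in the gas phase: the cyclopropyl member, -15.9 kcal/mol, and the isobutyl member, -15.9 kcal/mol, about the same; the 4-methoxyphenyl member, -14.4 kcal/mol, and the 3-chlorophenyl member, -14.3 kcal/mol, about the same; the 4-nitrophenyl member, -12.7 kcal/mol; the tert-butyl member, -9.8 kcal/mol. Does the reaction energy go along with the barrier here? Among the six members, in six of the nine pairs that differ in both, the lower barrier in electronic energy above the reactant at its lowest located minimum at ωB97M-V/def2-TZVP//B3LYP-D3(BJ)/def2-SVP in the gas phase goes with the higher reaction energy between the separate, relaxed molecules of the two sides, in the other three with the lower: the two do not go one way together; in one further pair the barrier differs though the reaction energy does not.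

Turn now to the transition state. By bond order is meant the Wiberg bond order in the IAO basis, by charge the IAO charge, at B3LYP-D3(BJ)/def2-SVP. How far have the two bonds come? The transition state is central in all six members. Take the two structures from the start. N7-C4 has covered 40% of the way to its product bond order at the transition state of the tert-butyl member, and O8-C4 has covered 46% of the way to its product bond order. N7-C4 has covered 41% of the way to its product bond order at the transition state of the 4-methoxyphenyl member, and O8-C4 has covered 48% of the way to its product bond order. Among the other benzene-ring members, at the transition state of the 4-nitrophenyl member, O8-C4 and N7-C4 are about equally far along, and O8-C4 and N7-C4 are about equally far along at the transition state of the 3-chlorophenyl member.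

Which charge does the nitrogen carry there? With a saturated carbon on C4, the calculation has N7 with a charge of -0.28 e at the transition state of the isobutyl member, N7 with a charge of -0.27 e at the transition state of the cyclopropyl member and N7 with a charge of -0.28 e at the transition state of the tert-butyl member. With a benzene ring on C4, it has N7 with a charge of -0.26 e at the transition state of the 4-methoxyphenyl member, N7 with a charge of -0.25 e at the transition state of the 3-chlorophenyl member and N7 with a charge of -0.24 e at the transition state of the 4-nitrophenyl member.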